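Which bonds change in the step `C[CH2:9][CH2:1][C:2](O)(O)[CH:6]=O>>O[C:2](O)=[CH2:1].C[CH2:9][CH:6]=O`, and what do two calculations on one set of geometries say of its barrier and of a next step of its class?

The reactant `C[CH2:9][CH2:1][C:2](O)(O)[CH:6]=O` is a five-carbon aldehyde. C6 is the aldehyde carbon: it bears one hydrogen and a doubly bonded oxygen, and its one carbon neighbour is C2. C2 bears two hydroxyl groups and no hydrogen, and it is joined to C6 and to C1. C1 is a methylene group that links C2 to C9. C9 is a methylene group as well, and it carries the terminal methyl group. The steps of its class are taken from two public data sets and computed anew: those in which the same pattern of bonds between the same elements forms, breaks and changes in order.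

One molecule goes in and two come out. Two carbon-carbon bonds break: C2-C6, between the diol carbon and the aldehyde carbon, and C1-C9, between the two methylene groups. One carbon-carbon bond forms: C9-C6, which joins the methylene group bearing the methyl group to the aldehyde carbon. At the saddle point the reacting atoms C9, C1, C2 and C6 form a ring of four atoms. No bond to oxygen or to hydrogen is among those that change, so the two hydroxyl groups stay on C2, the hydrogen and the oxygen stay on C6, and the methyl group stays on C9.

In the product `[CH2:1]=[C:2](O)O`, C2-C1 rises to a double bond: C2 bears the two hydroxyl groups on a carbon-carbon double bond, and C1 is a methylene end. The other product, `C[CH2:9][CH:6]=O`, is propanal, in which the aldehyde carbon C6 now bears an ethyl group through C9.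

Gas phase, electronic energies, barriers from the minimum at the reactant end of the path; the geometries come from B3LYP-D3(BJ)/def2-SVP. This step's barrier is 88.5 kcal/mol at M06-2X/def2-TZVP and 89.4 kcal/mol at ωB97M-V/def2-TZVP: it moves by +0.9 kcal/mol. The 413 steps of its class computed alike show +0.6 kcal/mol in the median for that change, eight of ten between -0.9 kcal/mol and +1.7 kcal/mol: this step lies inside that span. Add the class's median to a barrier at M06-2X/def2-TZVP: in eight of ten or more of these steps the sum lay within 1.5 kcal/mol of the barrier at ωB97M-V/def2-TZVP; on a next step of the class allow for as much. This step's own sum, 89.1 kcal/mol, misses its barrier at ωB97M-V/def2-TZVP by 0.3 kcal/mol: within the allowance; without the median added the miss is 0.9 kcal/mol; this step is one of the 413 steps counted.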